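`C=[CH:7][CH:4]=O.N[OH:9]`

Four atoms make up the ring at the saddle point: H9, C7, C4 and O9. Take the two partners as drawn. In `C=[CH:7][CH:4]=O`, C7 is the inner carbon of the carbon-carbon double bond and C4 is the carbon of the aldehyde group, with a single bond between them. In `N[OH:9]`, O9 carries H9 on one side and the nitrogen on the other. Around the ring, two bonds form, H9-C7 and O9-C4, and two break, O9-H9 and C4-C7. The hydrogen ends up on C7, which gives `C=C`. C4 keeps its doubly bonded oxygen and takes on O9, which gives `NOC=O`.

Anyone who makes molecules for a living will ask what this swap of partners costs, and how much that figure depends on the level of theory. The saddle point and the minima on both sides were optimised at B3LYP-D3(BJ)/def2-SVP, and the other two levels are single points on those geometries. How high is the barrier at each level? How much energy does the whole exchange release or take up? How far does each barrier lie from the figure at the geometry's own level?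

The level is B3LYP-D3(BJ)/def2-SVP in the gas phase and the energies are given in electronic energy, unless something else is named; a barrier is counted from the separated molecules. For this four-atom exchange, the calculation gives a 55.0 kcal/mol barrier in electronic energy above the separated molecules at B3LYP-D3(BJ)/def2-SVP in the gas phase. Next comes a 63.8 kcal/mol barrier in electronic energy above the separated molecules at M06-2X/def2-TZVP//B3LYP-D3(BJ)/def2-SVP in the gas phase. The last of the three is a 63.3 kcal/mol barrier in electronic energy above the separated molecules at ωB97M-V/def2-TZVP//B3LYP-D3(BJ)/def2-SVP in the gas phase.

Now the balance of the whole step, from the two starting molecules to the two products. The computed step has a reaction energy in electronic energy between the separate, relaxed molecules of the two sides at B3LYP-D3(BJ)/def2-SVP in the gas phase that comes to -10.8 kcal/mol. Next comes a reaction energy in electronic energy between the separate, relaxed molecules of the two sides at M06-2X/def2-TZVP//B3LYP-D3(BJ)/def2-SVP in the gas phase that comes to -8.9 kcal/mol. The list closes with a reaction energy in electronic energy between the separate, relaxed molecules of the two sides at ωB97M-V/def2-TZVP//B3LYP-D3(BJ)/def2-SVP in the gas phase that comes to -8.9 kcal/mol.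

What does each change of level do to the barrier? In electronic energy in the gas phase, the change from B3LYP-D3(BJ)/def2-SVP to M06-2X/def2-TZVP//B3LYP-D3(BJ)/def2-SVP raises the barrier, counted from the separated molecules, by 8.7 kcal/mol. For the remaining level, in electronic energy in the gas phase, the change from B3LYP-D3(BJ)/def2-SVP to ωB97M-V/def2-TZVP//B3LYP-D3(BJ)/def2-SVP raises the barrier, counted from the separated molecules, by 8.3 kcal/mol.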